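Student: When people quote "the barrier" for this step, which number do they mean?

Tutor: Begin with the drawing: `C[C:2](=[O:10])[C:9](C(F)(F)F)=[C:3]=[O:6].C[C:8]#[CH:4]>>C[c:2]1[o:10][c:8](C)[cH:4][c:3](=[O:6])[c:9]1C(F)(F)F`. In `C[C:2](=[O:10])[C:9](=[C:3]=[O:6])C(F)(F)F`, C3 is the ketene carbon that carries O6. Its neighbour C9 carries the trifluoromethyl group, and next to C9 stands C2, which carries a methyl group and O10. In `[CH:4]#[C:8]C`, C8 carries a methyl group and C4 carries a hydrogen. Two new bonds appear in the product, O10-C8 and C3-C4. The product `Cc1cc(=O)c(C(F)(F)F)c(C)o1` has a six-membered ring. As drawn, from left to right, this step is a [4+2] cycloaddition of an alpha-oxoketene with an alkyne to a 4H-pyran-4-one.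

So the questions are these. How high does the saddle point stand? How far does its height move from one kind of energy to the next? And from which starting point is it counted?

One convention comes before any height: what follows is electronic energy at ωB97M-V/def2-TZVP on geometries from B3LYP-D3(BJ)/def2-SVP in the gas phase wherever nothing else is named, with each barrier counted from the separated molecules. With the bare electronic energy, the step has a barrier in electronic energy above the separated molecules at ωB97M-V/def2-TZVP//B3LYP-D3(BJ)/def2-SVP in the gas phase that comes to 19.1 kcal/mol.

Now walk through the kinds of energy, one at a time. Zero-point energy is the vibrational energy that a molecule retains even in its lowest vibrational state. With that term included, the step has a barrier in electronic energy with zero-point energy above the separated molecules at ωB97M-V/def2-TZVP//B3LYP-D3(BJ)/def2-SVP in the gas phase that comes to 19.9 kcal/mol. Enthalpy is the next kind, and here the step has a barrier in enthalpy above the separated molecules at ωB97M-V/def2-TZVP//B3LYP-D3(BJ)/def2-SVP in the gas phase that comes to 19.3 kcal/mol. Free energy comes next, where the calculation places a barrier in free energy (harmonic, 1 atm) above the separated molecules at ωB97M-V/def2-TZVP//B3LYP-D3(BJ)/def2-SVP in the gas phase that comes to 31.3 kcal/mol. Handling the low modes after Grimme gives a barrier in free energy (low modes after Grimme, 1 atm) above the separated molecules at ωB97M-V/def2-TZVP//B3LYP-D3(BJ)/def2-SVP in the gas phase that comes to 31.8 kcal/mol. The standard state is the last thing to vary. With the new standard state, the harmonic treatment gives a barrier in free energy (harmonic, 1 M) above the separated molecules at ωB97M-V/def2-TZVP//B3LYP-D3(BJ)/def2-SVP in the gas phase that comes to 29.4 kcal/mol. The treatment of the low modes after Grimme gives a barrier in free energy (low modes after Grimme, 1 M) above the separated molecules at ωB97M-V/def2-TZVP//B3LYP-D3(BJ)/def2-SVP in the gas phase that comes to 29.9 kcal/mol.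

That leaves the zero. The minimum at the reactant end of the path is a starting point of its own. Counted from there, the step has a barrier in electronic energy above the complex of the two partners at ωB97M-V/def2-TZVP//B3LYP-D3(BJ)/def2-SVP in the gas phase that comes to 24.0 kcal/mol. For free energy, the same starting point gives a barrier in free energy (harmonic, 1 atm) above the complex of the two partners at ωB97M-V/def2-TZVP//B3LYP-D3(BJ)/def2-SVP in the gas phase that comes to 27.3 kcal/mol.

Last comes the question of where the step leads. The path closes with a reaction energy of -56.2 kcal/mol in electronic energy between the minima at the two ends of the path at B3LYP-D3(BJ)/def2-SVP in the gas phase. The step also has a reaction energy of -52.1 kcal/mol in electronic energy between the minima at the two ends of the path at ωB97M-V/def2-TZVP//B3LYP-D3(BJ)/def2-SVP in the gas phase.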